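In the reaction `C/[CH:4]=[CH:7]/[CH:5]=[CH2:2].C[C:6]#[C:9]C#N>>C[C@@H:4]1[CH:7]=[CH:5][CH2:2][C:6](C)=[C:9]1C#N`, the diene end C4 bears a methyl group and the other end, C2, is a methylene end. On the alkyne, C9 bears the cyano group and C6 bears a methyl group. Two bonds form, C2-C6 and C4-C9, and the drawn product holds a six-membered ring. C5-C7 rises to a double bond, while C2-C5 and C7-C4 each drop to a single bond. The step drawn here, read from left to right, is a Diels-Alder reaction with an alkyne as the dienophile.

From the structures one would expect the cyano group to lower the barrier strongly. The methyl group on C6 should blunt that slightly. An alkyne should also be somewhat less reactive than the matching alkene because the forming bonds require bending a linear unit. The forecaster reasoned that the diene must pay to reach its reactive geometry. The forecaster argued that this cost sits inside a barrier counted from the separated molecules. The methyl group on C4 was thought to add a further penalty beside the cyano-bearing C9. The forecaster judged these penalties against the activated alkyne to reach its figure for the barrier.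

For the reaction energy, the forecaster reasoned that turning two pi bonds into two sigma bonds while building a ring should release energy. It expected an alkyne to release more than an alkene since the triple bond should relax into a ring double bond conjugated with the cyano group. It assumed the ring would cost little. It thought the neighbouring methyl and cyano groups would trim the gain slightly.

In what comes next, energies are given in electronic energy at ωB97M-V/def2-TZVP//B3LYP-D3(BJ)/def2-SVP in the gas phase and a barrier is counted from the separated molecules, unless something else is named. The calculation arrives at a barrier of 22.1 kcal/mol at ωB97M-V/def2-TZVP//B3LYP-D3(BJ)/def2-SVP in the gas phase, in electronic energy, above the separated molecules. As to this climb, the blind forecast of 24.0 kcal/mol for the barrier in electronic energy above the separated molecules at ωB97M-V/def2-TZVP//B3LYP-D3(BJ)/def2-SVP in the gas phase came out 1.9 kcal/mol too high, which counts as a hit.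

A second starting point is the complex that the two partners form. That zero yields a barrier of 23.0 kcal/mol at ωB97M-V/def2-TZVP//B3LYP-D3(BJ)/def2-SVP in the gas phase, in electronic energy, above the complex of the two partners. The gap between the two zeros can also be read with the method of the geometry. Counted from the complex of the two partners the barrier in electronic energy at B3LYP-D3(BJ)/def2-SVP in the gas phase is 2.2 kcal/mol higher than counted from the separated molecules. The depth of the complex is no sharp number here: in a double-zeta basis close partners borrow each other's basis functions, and that lowers both the complex and the transition state by a few kcal/mol against the separated molecules.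

The saddle point can also be priced by other methods. With the saddle point and the minima on both sides kept as optimised at B3LYP-D3(BJ)/def2-SVP, the barrier in electronic energy above the separated molecules in the gas phase comes to 14.8 kcal/mol at B3LYP-D3(BJ)/def2-SVP, 17.7 kcal/mol at B3LYP-D3(BJ)/def2-TZVP, 20.2 kcal/mol at M06-2X/6-311+G(d,p), 19.5 kcal/mol at ωB97X-D/def2-SVP and 22.1 kcal/mol at ωB97M-V/def2-TZVP. Each of these can be set beside the geometry's own method. Set against B3LYP-D3(BJ)/def2-SVP, B3LYP-D3(BJ)/def2-TZVP//B3LYP-D3(BJ)/def2-SVP raises the barrier, counted from the separated molecules, by 2.9 kcal/mol; both barriers are in electronic energy in the gas phase. In the same way, set against B3LYP-D3(BJ)/def2-SVP, M06-2X/6-311+G(d,p)//B3LYP-D3(BJ)/def2-SVP raises the barrier, counted from the separated molecules, by 5.4 kcal/mol; both barriers are in electronic energy in the gas phase. Likewise, set against B3LYP-D3(BJ)/def2-SVP, ωB97X-D/def2-SVP//B3LYP-D3(BJ)/def2-SVP raises the barrier, counted from the separated molecules, by 4.7 kcal/mol; both barriers are in electronic energy in the gas phase.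

The path ends with a -62.1 kcal/mol reaction energy at ωB97M-V/def2-TZVP//B3LYP-D3(BJ)/def2-SVP in the gas phase, in electronic energy, between the minima at the two ends of the path. The geometry's own method has a -58.8 kcal/mol reaction energy at B3LYP-D3(BJ)/def2-SVP in the gas phase, in electronic energy, between the minima at the two ends of the path. The separate molecules have a -63.1 kcal/mol reaction energy at ωB97M-V/def2-TZVP//B3LYP-D3(BJ)/def2-SVP in the gas phase, in electronic energy, between the separate, relaxed molecules of the two sides. The blind forecast of -55.0 kcal/mol for the reaction energy in electronic energy between the separate, relaxed molecules of the two sides at ωB97M-V/def2-TZVP//B3LYP-D3(BJ)/def2-SVP in the gas phase came out 8.1 kcal/mol too high.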